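Notes on one saddle point and the several numbers that get called its barrier.

The step as drawn: `C=C/[CH:9]=[CH:7]\[CH:5]=[CH:8]/[CH2:6]c1ccc(Cl)cc1>>C=C[CH2:9]/[CH:7]=[CH:5]\[CH:8]=[CH:6]\c1ccc(Cl)cc1`. C6 is a methylene carbon carrying H6 and the para-chlorophenyl ring. C9 is a chain carbon with a vinyl group on it, and it is doubly bonded to C7. Between the two ends runs the chain C7, C5, C8, with a further double bond, C5-C8, attached to C6 through C8.

Reading across the arrow, H6 leaves C6 and lands on C9, so H6-C9 forms and H6-C6 breaks. C6-C8 rises to a double bond, and C5-C7 rises to a double bond. C8-C5 drops to a single bond, and C7-C9 drops to a single bond. The chlorophenyl ring ends up on the new double bond at C6, and the vinyl group ends up on a carbon with two hydrogens.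

The step drawn here, read from left to right, is a [1,5]-sigmatropic hydrogen shift.

Open points for these notes: how high is the barrier of this step? What happens to that number when the kind of energy changes? From which point does the count start? Where does the step end?

Start with the convention: barriers are counted from the reactant at its lowest located minimum; unless something else is named they are given in electronic energy, in the gas phase, at ωB97M-V/def2-TZVP//B3LYP-D3(BJ)/def2-SVP. On that footing the calculation gives a 39.0 kcal/mol barrier in electronic energy above the reactant at its lowest located minimum at ωB97M-V/def2-TZVP//B3LYP-D3(BJ)/def2-SVP in the gas phase.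

Now the walk through the kinds of energy. Zero-point energy is the vibrational energy that a molecule keeps even in its vibrational ground state. With that term included, the step has a 35.6 kcal/mol barrier in electronic energy with zero-point energy above the reactant at its lowest located minimum at ωB97M-V/def2-TZVP//B3LYP-D3(BJ)/def2-SVP in the gas phase. Enthalpy is the next stop, and there the step has a 35.0 kcal/mol barrier in enthalpy above the reactant at its lowest located minimum at ωB97M-V/def2-TZVP//B3LYP-D3(BJ)/def2-SVP in the gas phase. Free energy comes after that, and the step carries a 37.7 kcal/mol barrier in free energy (harmonic, 1 atm) above the reactant at its lowest located minimum at ωB97M-V/def2-TZVP//B3LYP-D3(BJ)/def2-SVP in the gas phase.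

Two settings remain inside free energy: the low modes and the standard state. Changing the treatment of the low modes brings a 36.8 kcal/mol barrier in free energy (low modes after Grimme, 1 atm) above the reactant at its lowest located minimum at ωB97M-V/def2-TZVP//B3LYP-D3(BJ)/def2-SVP in the gas phase. Moving the standard state from atmospheric to molar gives a 37.7 kcal/mol barrier in free energy (harmonic, 1 M) above the reactant at its lowest located minimum at ωB97M-V/def2-TZVP//B3LYP-D3(BJ)/def2-SVP in the gas phase. The same move with the other low-mode treatment gives a 36.8 kcal/mol barrier in free energy (low modes after Grimme, 1 M) above the reactant at its lowest located minimum at ωB97M-V/def2-TZVP//B3LYP-D3(BJ)/def2-SVP in the gas phase.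

From where is the count taken? Up to here it has kept the zero named at the start. The end of the path on the reactant side is a minimum too, and it is a starting point of its own. From there the calculation reports a 33.7 kcal/mol barrier in electronic energy above the minimum at the reactant end of the path at ωB97M-V/def2-TZVP//B3LYP-D3(BJ)/def2-SVP in the gas phase.

Where does the step lead? The step has a -3.3 kcal/mol reaction energy in electronic energy between the minima at the two ends of the path at ωB97M-V/def2-TZVP//B3LYP-D3(BJ)/def2-SVP in the gas phase. The same pair of minima has a -3.7 kcal/mol reaction energy in electronic energy between the minima at the two ends of the path at B3LYP-D3(BJ)/def2-SVP in the gas phase.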